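Which bonds change, between which labelled atoms, in `O=[C:5]([CH:7]=[N+:2]=[N-:3])[CH2:1]C1CC1>>[N:3]#[N:2].O=[C:5]=[CH:7][CH2:1]C1CC1`, and how high is the barrier of this step? As drawn, from left to right, this step is a Wolff rearrangement.

The bonds to be made and broken are these: C1-C7 forms, C1-C5 breaks and C7-N2 breaks. In the same step, C5-C7 rises to a double bond and N2-N3 rises to a triple bond.

The reactant is one molecule, the diazo ketone `O=[C:5]([CH:7]=[N+:2]=[N-:3])[CH2:1]C1CC1`. C5 is its carbonyl carbon: it carries the oxygen by a double bond and is singly bonded to C1 and to C7. It bears no hydrogen. C7 bears one hydrogen and is doubly bonded to N2. N2 carries the formal positive charge, and N3, the terminal nitrogen, carries the formal negative charge. C1 is a methylene carbon with two hydrogens, and its remaining bond goes to a carbon of the cyclopropyl group, a three-membered ring. None of the bonds of that ring is among those that change. C1 and C7 stand on either side of C5, so the new C1-C7 bond joins two atoms that are both bonded to C5 in the reactant. The two nitrogens are attached to the rest of the molecule through C7 alone, so breaking C7-N2 sets them free as a separate molecule.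

The step ends in two molecules: dinitrogen, `N#N`, and the ketene `O=[C:5]=[CH:7][CH2:1]C1CC1`. New in the ketene is C5 with two double bonds, one to the oxygen and one to C7, and C7 now bears C1 and its hydrogen.

On geometries from B3LYP-D3(BJ)/def2-SVP throughout: electronic energies in the gas phase, with barriers from the reactant at its lowest located minimum. 37.2 kcal/mol at M06-2X/def2-TZVP, 33.2 kcal/mol at ωB97M-V/def2-TZVP: this step's barrier moves by -4.0 kcal/mol between the two. Over 101 steps of the class, computed alike, that change has a median of -4.0 kcal/mol; its middle eight tenths run from -4.3 kcal/mol to -3.7 kcal/mol: this step lies inside that span. The barrier at M06-2X/def2-TZVP with the class's median added came within 0.3 kcal/mol of the barrier at ωB97M-V/def2-TZVP in eight of ten or more of these steps: allow for as much on a next step of the class. For this step too the sum came within the allowance: 33.2 kcal/mol, 0.0 kcal/mol from its barrier at ωB97M-V/def2-TZVP; taken as it is, the barrier at M06-2X/def2-TZVP misses that at ωB97M-V/def2-TZVP by 4.0 kcal/mol; this step is itself among the 101 steps counted.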